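`Br[C:1]#[N+:2][O-:6].CC[C:5](C)=[S:4]>>CC[C@:5]1(C)[O:6][N:2]=[C:1](Br)[S:4]1`

`[CH:1]#[N+:2][O-:6].CC[C:5](C)=[S:4]>>CC[C@@:5]1(C)[O:6][N:2]=[CH:1][S:4]1`

Taken from left to right as drawn, each of the two reactions is a 1,3-dipolar cycloaddition of a nitrile oxide to a thiocarbonyl group.

One group changes between the two reactions: the bromo member has a bromine atom on C1, and the hydrogen member has a hydrogen atom there. On the left-hand side of each reaction stand two molecules: the nitrile oxide, with the chain C1, N2, O6, and the thiocarbonyl partner, with S4 double-bonded to C5, which also carries a methyl and an ethyl group. On the right-hand side stands one molecule, a five-membered ring of C1, N2, O6, C5 and S4. Two new bonds appear in both reactions: C1-S4 forms and O6-C5 forms. Neither reaction separates any pair of bonded atoms. C1-N2, drawn triple on the left-hand side, is drawn double on the right-hand side, and S4-C5 drops to a single bond. The changed group sits directly on C1, an atom whose bonds change, on both sides; on the right-hand side, C1 stands in the ring between N2 and S4.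

Lower means further towards the negative; at 1.0 kcal/mol or less apart, two reaction energies are too close to call; a reaction energy is, for both members, the difference between the separate, relaxed molecules of the two sides, left-hand side subtracted from right-hand side; only the level changes; the reaction energies stay electronic and in the gas phase; at neither level is a structure relaxed again: reactants and products stand as optimised at B3LYP-D3(BJ)/def2-SVP.

At M06-2X/def2-TZVP the bromo member shows a reaction energy of -51.9 kcal/mol, the hydrogen member one of -46.1 kcal/mol; the difference comes to 5.8 kcal/mol, and the lower value belongs to the bromo member.

The bromo member has a reaction energy of -55.3 kcal/mol at ωB97M-V/def2-TZVP, the hydrogen member one of -48.3 kcal/mol: a difference of 7.0 kcal/mol, and the bromo member lies lower.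

Run the hydrogen member's reaction forwards and the bromo member's backwards, on paper: the energy of that exchange is the hydrogen member's reaction energy less the bromo member's.

The bromo member's reaction energy shifts by -3.4 kcal/mol between M06-2X/def2-TZVP and ωB97M-V/def2-TZVP; the hydrogen member's shifts by -2.2 kcal/mol; the difference was +5.8 kcal/mol and becomes +7.0 kcal/mol: a change of 1.2 kcal/mol.

From 59 reactions of this class 83 pairs were formed and counted: a pair's difference changes by a median of 0.9 kcal/mol, against 3.0 kcal/mol for a reaction energy alone, both as sizes; in eight pairs out of ten the change is 1.2 kcal/mol or less; of 56 pairs with a lower member at M06-2X/def2-TZVP, that member is still the lower at ωB97M-V/def2-TZVP in 53, the other one in none, and the call is too close in 3; this pair was itself counted for the class.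

Given a further pair from this class, take the difference at ωB97M-V/def2-TZVP to be its value at M06-2X/def2-TZVP: within 1.2 kcal/mol of that value eight times out of ten; in 53 of the 56 ranked pairs the lower member stays the same; single reaction energies are shifted at least twice as much, 3.0 kcal/mol against 0.9 kcal/mol in the median; whether either level is right in itself, these counts do not say.

The rule, applied to this pair, misses by 1.2 kcal/mol, within the 1.2 kcal/mol allowed; the bromo member stays the lower member, at M06-2X/def2-TZVP and at ωB97M-V/def2-TZVP.

How often such an estimate holds was counted on some computed cases of the class; for further cases it may hold less often.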